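Look at the two molecules as drawn. In `[CH2:3]=[CH:9][C:7](=[CH2:4])F` the fluorine sits on C7, which is bonded to the methylene end C4 and to C9, and C9 carries the other methylene end, C3. In `CO/[CH:5]=[CH:2]/C#N` the methoxy group sits on C5 and the cyano group on C2, the two carbons of the double bond.

As drawn, from left to right, this step is a Diels-Alder reaction.

Which bonds change? Two bonds form: C3-C2 and C4-C5. C9-C7 rises to a double bond. C3-C9 drops to a single bond, C7-C4 drops to a single bond, and C2-C5 drops to a single bond. In the product the fluorine is still on C7, the methoxy group on C5 and the cyano group on C2.

The saddle point and the minima on both sides were optimised at B3LYP-D3(BJ)/def2-SVP, and every other level you meet here is a single point on those geometries. So you have three open questions. How high is the barrier? What is the reaction energy? How far do these numbers differ from level to level?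

Unless something else is named, an energy here is an electronic energy at B3LYP-D3(BJ)/def2-SVP in the gas phase, and a barrier is counted from the separated molecules. For the climb, the calculation gives a barrier of 20.8 kcal/mol in electronic energy above the separated molecules at B3LYP-D3(BJ)/def2-SVP in the gas phase. For the whole step, you have a reaction energy in electronic energy between the separate, relaxed molecules of the two sides at B3LYP-D3(BJ)/def2-SVP in the gas phase that comes to -38.3 kcal/mol.

What happens if you strip off the dispersion term? You are left with a barrier of 30.6 kcal/mol in electronic energy above the separated molecules at B3LYP/def2-SVP//B3LYP-D3(BJ)/def2-SVP in the gas phase. Beside it stands a reaction energy in electronic energy between the separate, relaxed molecules of the two sides at B3LYP/def2-SVP//B3LYP-D3(BJ)/def2-SVP in the gas phase that comes to -30.2 kcal/mol. At B3LYP-D3(BJ)/def2-SVP, in electronic energy, the D3(BJ) dispersion term lowers the barrier, counted from the separated molecules, by 9.9 kcal/mol.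

Now change the functional and keep the basis set. On the same geometries you now read a barrier of 18.6 kcal/mol in electronic energy above the separated molecules at PBE0-D3(BJ)/def2-SVP//B3LYP-D3(BJ)/def2-SVP in the gas phase. For the whole step, you find a reaction energy in electronic energy between the separate, relaxed molecules of the two sides at PBE0-D3(BJ)/def2-SVP//B3LYP-D3(BJ)/def2-SVP in the gas phase that comes to -47.9 kcal/mol. Going from B3LYP-D3(BJ)/def2-SVP to PBE0-D3(BJ)/def2-SVP//B3LYP-D3(BJ)/def2-SVP, in electronic energy in the gas phase, lowers the barrier, counted from the separated molecules, by 2.1 kcal/mol.

What about the two levels that share a second basis set? Take Minnesota's entry first: you read a barrier of 23.9 kcal/mol in electronic energy above the separated molecules at M06-2X/6-311+G(d,p)//B3LYP-D3(BJ)/def2-SVP in the gas phase. The step itself comes out with a reaction energy in electronic energy between the separate, relaxed molecules of the two sides at M06-2X/6-311+G(d,p)//B3LYP-D3(BJ)/def2-SVP in the gas phase that comes to -41.2 kcal/mol. Going from B3LYP-D3(BJ)/def2-SVP to M06-2X/6-311+G(d,p)//B3LYP-D3(BJ)/def2-SVP, in electronic energy in the gas phase, raises the barrier, counted from the separated molecules, by 3.1 kcal/mol.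

Its partner on that basis set gives a barrier of 25.7 kcal/mol in electronic energy above the separated molecules at ωB97X-D/6-311+G(d,p)//B3LYP-D3(BJ)/def2-SVP in the gas phase. Next to that you find a reaction energy in electronic energy between the separate, relaxed molecules of the two sides at ωB97X-D/6-311+G(d,p)//B3LYP-D3(BJ)/def2-SVP in the gas phase that comes to -41.6 kcal/mol. Going from B3LYP-D3(BJ)/def2-SVP to ωB97X-D/6-311+G(d,p)//B3LYP-D3(BJ)/def2-SVP, in electronic energy in the gas phase, raises the barrier, counted from the separated molecules, by 4.9 kcal/mol.

One level remains, on a third basis set. Here the calculation arrives at a barrier of 26.6 kcal/mol in electronic energy above the separated molecules at ωB97M-V/def2-TZVP//B3LYP-D3(BJ)/def2-SVP in the gas phase. For the step as a whole, there is a reaction energy in electronic energy between the separate, relaxed molecules of the two sides at ωB97M-V/def2-TZVP//B3LYP-D3(BJ)/def2-SVP in the gas phase that comes to -41.1 kcal/mol. Going from B3LYP-D3(BJ)/def2-SVP to ωB97M-V/def2-TZVP//B3LYP-D3(BJ)/def2-SVP, in electronic energy in the gas phase, raises the barrier, counted from the separated molecules, by 5.9 kcal/mol.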